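In the reactant `C#[C:9][C@H:8](N)[C:3](=[O:6])[NH2:1]` the central carbon C8 carries four different things: a hydrogen, a free amino group, the ethynyl group through its inner carbon C9, and the primary amide through its carbonyl carbon C3. C3 in turn bears the oxygen O6 and the amide nitrogen N1. The products are `N[CH:8]=[C:3]=[O:6]`, which keeps the amino group on C8, and `C#[C:9][NH2:1]`, in which N1 sits on the carbon that was joined to C8. Reading the two sides against each other, N1-C9 forms, while C8-C9 breaks and C3-N1 breaks. C8-C3, drawn single in the reactant, rises to a double bond. The atoms C3, N1, C9 and C8 make up a four-membered ring at the transition state, and O6 lies outside it.

What would one anticipate from these drawings alone? The forecaster reasoned that the amide nitrogen is a poor nucleophile, since its lone pair is shared with the carbonyl group. It reasoned likewise that C9 is a poor electrophile, so that the new bond to nitrogen could not open the sequence. The forecaster concluded that C3-N1 would lengthen before N1-C9 takes shape, and that the rupture of C8-C9 would come only afterwards. From this spread of events the forecaster inferred a late transition state, and it expected a path in two stages. The barrier was expected to be very high, because the forecaster thought a four-centre geometry costly, counted the loss of amide conjugation, and judged the products much poorer in stability than the reactant.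

Two conventions are needed for following the path: energies are given in electronic energy at B3LYP-D3(BJ)/def2-SVP in the gas phase, unless something else is named, and a barrier is counted from the minimum at the reactant end of the path, and the charges are IAO charges and the bond orders are of Wiberg's kind, in the IAO basis.

The thing to look at on the way up is the nitrogen, which is bound to C3 and reaches toward C9. The calculation finds that at 25% of the stretch of the path in which the bonds change the electronic energy at B3LYP-D3(BJ)/def2-SVP in the gas phase is 72.8 kcal/mol above the minimum at the reactant end of the path, with N1-C9 at 1.68 Å (bond order 0.61), C8-C9 at 1.52 Å (0.94), C3-N1 at 1.50 Å (0.86). On the sequence of these two bonds to nitrogen, the blind forecast that C3-N1 would change before N1-C9 along the path does not hold: along the path C3-N1 lags behind N1-C9. For the carbon-carbon bond of the ring, along the path C8-C9 lags behind N1-C9.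

Where does the top of the path lie? In the computed profile the transition state comes at 51% of the stretch of the path in which the bonds change. The blind forecast that the transition state would be late holds: judged by how far the bond changes have come, the transition state is late.

Beyond the top, the question is what still ties the two fragments to each other. There, at 75% of the stretch of the path in which the bonds change the electronic energy at B3LYP-D3(BJ)/def2-SVP in the gas phase is 68.2 kcal/mol above the minimum at the reactant end of the path, with N1-C9 at 1.37 Å (bond order 1.09), C8-C9 at 2.52 Å (0.03), C3-N1 at 1.87 Å (0.38). Concerning the overall form of the profile, the blind forecast that the path would run in two stages holds: the path runs in two stages through a single transition state, with no minimum between them.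

There remains the height of the climb. The path's own level yields an 88.4 kcal/mol barrier in electronic energy above the minimum at the reactant end of the path at B3LYP-D3(BJ)/def2-SVP in the gas phase, and single-point energies on the same geometries yield a 92.2 kcal/mol barrier in electronic energy above the minimum at the reactant end of the path at ωB97M-V/def2-TZVP//B3LYP-D3(BJ)/def2-SVP in the gas phase. With regard to that height, the blind forecast of 70.0 kcal/mol for the barrier in electronic energy above the minimum at the reactant end of the path at B3LYP-D3(BJ)/def2-SVP in the gas phase lies 18.4 kcal/mol under the calculated value.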